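Which groups sit on and next to the reacting atoms in `C[C@H](Cc1ccccc1)[c:9]1[n:5][s:2][c:7](=O)[o:6]1>>C[C@H](Cc1ccccc1)[C:9]#[N+:5][S-:2].O=[C:7]=[O:6]`? C9 carries the one carbon substituent of the ring, a tertiary carbon that bears a methyl group, a hydrogen and a benzyl group. C7 carries a carbonyl oxygen outside the ring. N5, S2 and O6 carry no substituent: each is bonded to its two ring neighbours and to nothing else.

As drawn, from left to right, this step is a loss of carbon dioxide from a 1,3,4-oxathiazol-2-one to a nitrile sulfide.

How is the reactant put together? It is a five-membered ring with three heteroatoms. Going round from C9, the ring runs to N5, then to S2, then to C7, then to O6, and O6 is bonded back to C9. C9 therefore stands between nitrogen and oxygen, and C7 between sulfur and oxygen. The phenyl ring stands two carbons away from C9.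

Which bonds change? Two bonds break, C9-O6 and S2-C7, and both are ring bonds. These two breaks divide the ring into two parts: C9, N5 and S2 with the side chain on one side, and C7, O6 and the carbonyl oxygen on the other. The nitrogen-sulfur bond stays in place. C7-O6 rises to a double bond.

What is new in the products? In `C[C@@H]([C:9]#[N+:5][S-:2])Cc1ccccc1`, C9 is joined to N5 by a triple bond and keeps its side chain, stereocentre included. N5 bears a formal positive charge, and S2, now bonded to N5 alone, bears a formal negative charge. C7 bears two double bonds to oxygen in `O=C=O`.

On geometries from B3LYP-D3(BJ)/def2-SVP throughout: electronic energies in the gas phase, with barriers from the reactant at its lowest located minimum. From M06-2X/def2-TZVP to ωB97M-V/def2-TZVP this step's barrier goes from 39.0 kcal/mol to 40.0 kcal/mol: by +1.0 kcal/mol. For that change the class's median is +1.1 kcal/mol over 170 steps computed alike; eight of ten lie between +0.7 kcal/mol and +1.2 kcal/mol; this step lies inside that span. In eight of ten or more of these steps the class's median, added to the barrier at M06-2X/def2-TZVP, gave the barrier at ωB97M-V/def2-TZVP to within 0.4 kcal/mol: on a next step of the class computed alike allow for that much. For this step too the sum came within the allowance: 40.1 kcal/mol, 0.1 kcal/mol from its barrier at ωB97M-V/def2-TZVP; taken as it is, the barrier at M06-2X/def2-TZVP misses that at ωB97M-V/def2-TZVP by 1.0 kcal/mol; this step is one of the 170 steps counted.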